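`CC(=O)[CH:2]=[N+:9]=[N-:7].COC(OC)[C:6]#[C:1]C`

Trust nothing here but the drawing. Five atoms form the ring in which the bonds change: C2, N9, N7, C6 and C1. The reaction as drawn is `CC(=O)[CH:2]=[N+:9]=[N-:7].COC(OC)[C:6]#[C:1]C>>COC(OC)[C:6]1=[C:1](C)[C@H:2](C(C)=O)[N:9]=[N:7]1`.

As drawn, from left to right, this step is a 1,3-dipolar cycloaddition of a diazo compound to an alkyne.

Now read each side with care, atom by atom. In the diazo compound, C2 carries one hydrogen and the carbonyl group and is joined by a double bond to N9. N9 bears the formal positive charge, and N7, at the end of the chain, bears the formal negative one. In the alkyne, C6 and C1 share a triple bond; C6 carries the carbon with the two methoxy groups, and C1 carries a methyl group. On the right side, C2 holds its hydrogen, its carbonyl group, C1 and N9. C6 and C1 are doubly bonded, N9 and N7 are doubly bonded, and N7 is joined to C6, so a ring of five atoms closes. Two bonds form, C2-C1 and N7-C6. C2-N9 drops to a single bond, and C1-C6 goes from a triple to a double bond.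

Every number needs its terms. Here the level is B3LYP-D3(BJ)/def2-SVP in the gas phase, energies are told in electronic energy and a barrier is measured from the complex of the two partners, save where something else is named. Also, by bond order is meant the Wiberg bond order in the IAO basis, by charge the IAO charge.

What do C2-C1 and N7-C6 measure at a point on the way? 26% of the way along the stretch of the path in which the bonds change, the electronic energy at B3LYP-D3(BJ)/def2-SVP in the gas phase lies 23.6 kcal/mol above the complex of the two partners; C2-C1 measures 2.37 Å (bond order 0.19), N7-C6 measures 2.26 Å (0.21).

Where does the transition state lie? The transition state is reached at 36% of the stretch of the path in which the bonds change. It is s-trans: the carbonyl group on C2 has its oxygen on the side of its bond to C2 away from the double bond C2-N9.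

How high does that saddle point stand? The calculation gives a 24.8 kcal/mol barrier at B3LYP-D3(BJ)/def2-SVP in the gas phase, in electronic energy, above the complex of the two partners. Recomputed on the same geometry, the climb comes out as a 26.0 kcal/mol barrier at ωB97M-V/def2-TZVP//B3LYP-D3(BJ)/def2-SVP in the gas phase, in electronic energy, above the complex of the two partners.

How far have the two forming bonds come there, on average? The two forming bonds have made 30% of their change in bond order at the transition state, on average: by that measure (under 40% early, over 60% late) it is early; where it lies on the way, in per cent of the stretch, is another measure. The path runs in one stage.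

What do C2-C1 and N7-C6 measure past the saddle point? 96% of the way along the stretch of the path in which the bonds change, the electronic energy at B3LYP-D3(BJ)/def2-SVP in the gas phase lies 20.4 kcal/mol below the complex of the two partners; C2-C1 measures 1.57 Å (bond order 0.95), N7-C6 measures 1.55 Å (0.99).

At 96% of that stretch the path is not yet at its end: the energy there lies 14.7 kcal/mol above the minimum at the product end of the path. The whole step carries a -35.1 kcal/mol reaction energy at B3LYP-D3(BJ)/def2-SVP in the gas phase, in electronic energy, between the minima at the two ends of the path.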